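A: Start from what is drawn. The reactant `N[C:2](=O)[CH2:4][C:6]1(N)C[CH2:7]1` has a three-membered carbon ring. C6 is a ring carbon that bears an amino group and the exocyclic methylene C4. C4 in turn holds C2, the carbonyl carbon of a primary amide. C7 is a ring methylene bonded to C6.

B: And the product?

A: It is `N[C:2](=O)[CH2:7]C[C:6](N)=[CH2:4]`. The amide carbon has moved. C7-C2 forms, C4-C2 breaks, and the ring bond C6-C7 breaks. C6-C4 rises to a double bond, with the amino group still on C6.

B: So C2, C4, C6 and C7 are the reacting atoms, and at the transition state they form a ring of four atoms. What would one say from the structures alone?

A: A forecaster reasoned that the ring bond should be the weak one of the three. It thought the lone pair of the amino group could assist the cleavage at C6. It therefore expected C6-C7 to stretch before C4-C2 loosens.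

B: And the shape of the path?

A: The forecaster pictured both cleavages coming before the closure onto the carbonyl carbon, and it expected two stages through a single transition state. It judged that this transition state should sit midway in geometry. As for the cost, the forecaster argued that an acyl shift without a metal or a strong acid should be expensive. It expected the ring opening and the amino-substituted alkene of the product to take something off the cost of a plain alkyl shift.

B: Then let us walk the path. Conventions, please.

A: Two of them. On energies, energies are given in electronic energy at B3LYP-D3(BJ)/def2-SVP in the gas phase, unless something else is named, and a barrier is counted from the minimum at the reactant end of the path. On bonding, by bond order is meant the Wiberg bond order in the IAO basis.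

B: Where do the four atoms stand at the start of the stretch?

A: Look at the ring bond and at the distance from C7 to the carbonyl carbon: at 1% of the stretch of the path in which the bonds change the electronic energy at B3LYP-D3(BJ)/def2-SVP in the gas phase is 32.3 kcal/mol above the minimum at the reactant end of the path, with C7-C2 at 2.50 Å (bond order 0.04), C6-C7 at 1.68 Å (0.83), C4-C2 at 1.51 Å (0.97).

B: How high is the top, and where is it?

A: The path passes over a 61.5 kcal/mol barrier in electronic energy above the minimum at the reactant end of the path at B3LYP-D3(BJ)/def2-SVP in the gas phase. On the same geometries the second method yields a 62.3 kcal/mol barrier in electronic energy above the minimum at the reactant end of the path at ωB97M-V/def2-TZVP//B3LYP-D3(BJ)/def2-SVP in the gas phase.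

B: Against that value?

A: The blind forecast of 52.0 kcal/mol for the barrier in electronic energy above the minimum at the reactant end of the path at B3LYP-D3(BJ)/def2-SVP in the gas phase lies 9.5 kcal/mol under the calculated value.

B: And the location?

A: In the calculation the transition state lies at 46% of the stretch of the path in which the bonds change. Regarding that position, the blind forecast that the transition state would be central holds: judged by how far the bond changes have come, the transition state is central.

B: Beyond the top I want to see the old bond from C4 to the amide carbon, beside the new one from C7.

A: On the product side, at 76% of the stretch of the path in which the bonds change the electronic energy at B3LYP-D3(BJ)/def2-SVP in the gas phase is 42.0 kcal/mol above the minimum at the reactant end of the path, with C7-C2 at 1.63 Å (bond order 0.90), C6-C7 at 2.27 Å (0.02), C4-C2 at 1.87 Å (0.46).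

B: Which of the two cleavages comes earlier?

A: Each has its own midpoint: C6-C7 is half changed at 29% of the stretch of the path in which the bonds change, and C4-C2 is half changed at 75% of that stretch. On the sequence, the blind forecast that C6-C7 would change before C4-C2 along the path holds: along the path C4-C2 lags behind C6-C7.

B: Where does the new bond stand relative to the old amide bond?

A: Along the path C4-C2 lags behind C7-C2. So the blind forecast that both cleavages would come before the closure onto the carbonyl carbon does not hold.

B: That leaves the number of stages.

A: The blind forecast that the path would run in two stages does not hold: along the path the bonds change in one stage.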